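Student: When someone quotes the barrier for this rearrangement, which number do they mean?

Tutor: Look at the structures before any number. The reactant is `CN(C)C(=O)[C@H:8]([C:7]#[CH:6])[O:2][CH:9]=[CH2:4]`. C8 carries four things: a hydrogen, the dimethylamide group, the alkyne carbon C7 and the ether oxygen O2. On the other side of O2 sits a vinyl group, C9 joined to the terminal methylene C4. C6 is the terminal alkyne carbon. The product is `CN(C)C(=O)[CH:8]=[C:7]=[CH:6][CH2:4][CH:9]=[O:2]`. C4-C6 forms and O2-C8 breaks. C9-O2 rises to a double bond, which gives the aldehyde, and C4-C9 drops to a single bond. C8-C7 rises to a double bond and C7-C6 drops from a triple to a double bond, so C8, C7 and C6 become an allene that stands next to the amide carbonyl. At the transition state the reacting atoms form a ring of six atoms, with the amide carbonyl s-cis to the forming C8-C7 double bond.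

The forecaster reasoned that the amide carbonyl on C8 should help the departing carbon-oxygen bond. It thought that the s-cis shape would give back some of that help, and that the straight alkyne end would have to bend toward C4. For the reaction energy the forecaster argued that turning an alkyne into an allene should cost something, but that the new aldehyde carbonyl and the allene next to the amide carbonyl would keep the step releasing energy.

Now to the energies, and a convention comes with them: what follows is electronic energy at ωB97M-V/def2-TZVP on geometries from B3LYP-D3(BJ)/def2-SVP in the gas phase wherever nothing else is named, with each barrier counted from the reactant at its lowest located minimum. For this saddle point the calculation finds a barrier of 33.4 kcal/mol in electronic energy above the reactant at its lowest located minimum at ωB97M-V/def2-TZVP//B3LYP-D3(BJ)/def2-SVP in the gas phase. On the height of the climb, the blind forecast of 30.0 kcal/mol for the barrier in electronic energy above the reactant at its lowest located minimum at ωB97M-V/def2-TZVP//B3LYP-D3(BJ)/def2-SVP in the gas phase was 3.4 kcal/mol too low. The two sides of the step are separated by a -22.7 kcal/mol reaction energy in electronic energy between the separate, relaxed molecules of the two sides at ωB97M-V/def2-TZVP//B3LYP-D3(BJ)/def2-SVP in the gas phase. The blind forecast of -16.0 kcal/mol for the reaction energy in electronic energy between the separate, relaxed molecules of the two sides at ωB97M-V/def2-TZVP//B3LYP-D3(BJ)/def2-SVP in the gas phase was 6.7 kcal/mol too high.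

The same saddle point can be quoted in other kinds of energy. With vibrations in their ground state counted in, going from electronic energy to electronic energy with zero-point energy at B3LYP-D3(BJ)/def2-SVP in the gas phase lowers the barrier, counted from the reactant at its lowest located minimum, by 2.0 kcal/mol. The enthalpy of activation is the difference in heat content between saddle point and reactant, thermal energy of motion included. Here going from electronic energy to enthalpy at B3LYP-D3(BJ)/def2-SVP in the gas phase lowers the barrier, counted from the reactant at its lowest located minimum, by 2.1 kcal/mol. The next kind is a barrier of 31.7 kcal/mol in free energy (harmonic, 1 atm) above the reactant at its lowest located minimum at ωB97M-V/def2-TZVP//B3LYP-D3(BJ)/def2-SVP in the gas phase. Treating the soft vibrations after Grimme leads to a barrier of 31.6 kcal/mol in free energy (low modes after Grimme, 1 atm) above the reactant at its lowest located minimum at ωB97M-V/def2-TZVP//B3LYP-D3(BJ)/def2-SVP in the gas phase. Changing the standard state leaves a barrier of 31.7 kcal/mol in free energy (harmonic, 1 M) above the reactant at its lowest located minimum at ωB97M-V/def2-TZVP//B3LYP-D3(BJ)/def2-SVP in the gas phase.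

Last, keep the geometries and change the level: the barrier in electronic energy above the reactant at its lowest located minimum in the gas phase, always with the saddle point and the minima on both sides as optimised at B3LYP-D3(BJ)/def2-SVP, comes to 27.9 kcal/mol at B3LYP-D3(BJ)/def2-SVP, 26.0 kcal/mol at B3LYP-D3(BJ)/6-31G(d), 34.3 kcal/mol at M06-2X/6-31G(d), 29.1 kcal/mol at PBE0-D3(BJ)/def2-TZVP and 33.4 kcal/mol at ωB97M-V/def2-TZVP. Against the geometry's own level, set against B3LYP-D3(BJ)/def2-SVP, B3LYP-D3(BJ)/6-31G(d)//B3LYP-D3(BJ)/def2-SVP lowers the barrier, counted from the reactant at its lowest located minimum, by 2.0 kcal/mol, both in electronic energy in the gas phase. Likewise, set against B3LYP-D3(BJ)/def2-SVP, M06-2X/6-31G(d)//B3LYP-D3(BJ)/def2-SVP raises the barrier, counted from the reactant at its lowest located minimum, by 6.3 kcal/mol, both in electronic energy in the gas phase. And finally, set against B3LYP-D3(BJ)/def2-SVP, PBE0-D3(BJ)/def2-TZVP//B3LYP-D3(BJ)/def2-SVP raises the barrier, counted from the reactant at its lowest located minimum, by 1.1 kcal/mol, both in electronic energy in the gas phase.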